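The forecaster thought first of the pairing of ends when it saw the two structures. It reasoned that the oxygen end of the three-atom unit would go to the alkene carbon next to the nitro group. The forecaster judged both molecules to be poor in electrons, and it expected a frontier gap that would not be small. From that it expected a barrier somewhat above that of an unactivated case of the same kind. The forecaster argued that tightening two fragments into a cyclic arrangement would add a cost in free energy. For the geometry, it expected the carbon-carbon contact to be the shorter of the two at the saddle point. The forecaster thought the carbon-oxygen contact would stay longer because the nitro group would steady charge building on its carbon. It reasoned that the overall reaction should be strongly exergonic, so that the transition state should lie early, with both new bonds still long.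

What has to be fixed before any number can be weighed? The names, to begin with: partner A is `[O-:8][N+:4]#[C:3]C(F)(F)F`, which bears C3, N4 and O8, and partner B is `O=[N+]([O-])/[CH:9]=[CH:7]/C1CC1`, which bears C7 and C9. The whole change as drawn is `FC(F)(F)[C:3]#[N+:4][O-:8].O=[N+]([O-])/[CH:9]=[CH:7]/C1CC1>>O=[N+]([O-])[C@H:9]1[O:8][N:4]=[C:3](C(F)(F)F)[C@@H:7]1C1CC1`. C3-C7 forms and O8-C9 forms, so a ring closes, and the product is `O=[N+]([O-])[C@H:9]1[O:8][N:4]=[C:3](C(F)(F)F)[C@@H:7]1C1CC1`. C7 carries the cyclopropyl group and C9 the nitro group.

How long is the carbon-carbon contact at the saddle point? The optimised structure shows a C3-C7 distance of 2.13 Å at the transition state, against a C3-C7 distance of 1.51 Å at the product end of the path. On this length, the blind forecast of 2.20 Å for C3-C7 at the transition state came out 0.07 Å too long, which counts as a hit. And the contact to oxygen? Here the geometry has an O8-C9 distance of 2.37 Å, to be set beside an O8-C9 distance of 1.40 Å at the product end of the path. The blind forecast of 2.45 Å for O8-C9 at the transition state came out 0.08 Å too long, which counts as a hit. Is this point a true saddle? It carries a single imaginary frequency of 390i cm-1.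

Lengths alone do not say how much bonding is in place, and a measure has to be agreed on: bond orders are Wiberg bond orders in the IAO basis and charges are IAO charges, at B3LYP-D3(BJ)/def2-SVP. By that measure C3-C7 stands at 34% of its change in bond order at the transition state, and O8-C9 stands at 20% of its change in bond order. For the pair, the two forming bonds have made 27% of their change in bond order on average. Where on the path does that put the saddle point? The blind forecast that the transition state would be early holds: this is an early transition state.

How high is the climb, and from where is it counted? The convention comes before the value: unless something else is named, an energy here is a free energy (harmonic, 1 M) at ωB97M-V/def2-TZVP on geometries from B3LYP-D3(BJ)/def2-SVP in the gas phase, and a barrier is counted from the complex of the two partners. How much depends on the functional chosen? One other functional on the same geometries yields an 18.5 kcal/mol barrier in free energy (harmonic, 1 M) above the complex of the two partners at PBE0-D3(BJ)/def2-TZVP//B3LYP-D3(BJ)/def2-SVP in the gas phase. The reference method arrives at a 20.7 kcal/mol barrier in free energy (harmonic, 1 M) above the complex of the two partners at ωB97M-V/def2-TZVP//B3LYP-D3(BJ)/def2-SVP in the gas phase. As to the height, the blind forecast of 18.0 kcal/mol for the barrier in free energy (harmonic, 1 M) above the complex of the two partners at ωB97M-V/def2-TZVP//B3LYP-D3(BJ)/def2-SVP in the gas phase came out 2.7 kcal/mol too low.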